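We have two bonds to make in `COC(=O)C[N+:9](=[CH2:3])[O-:2].COCC[C:4]#[CH:6]>>COCC[C:4]1=[CH:6][CH2:3][N:9](CC(=O)OC)[O:2]1`: C3-C6 and O2-C4.

As drawn, from left to right, this step is a 1,3-dipolar cycloaddition of a nitrone to an alkyne.

Let us read the drawing slowly. In `[CH2:3]=[N+:9]([O-:2])CC(=O)OC` the methylene carbon C3 is double-bonded to N9. N9 bears the formal positive charge, and it also holds O2, which bears the formal negative charge, and a methylene group that leads on to the ester group. C3 and O2 are the two ends of this chain of three atoms, with N9 in the middle.

In `[CH:6]#[C:4]CCOC` the triple bond joins C4 and C6. C6 is the terminal carbon and keeps its hydrogen, while C4 is the inner carbon and carries a two-carbon chain ending in a methoxy group. The new bonds pair the terminal carbon C6 with C3, and the inner carbon C4 with O2.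

Now the other side of the arrow. The drawn ring of `COCC[C:4]1=[CH:6][CH2:3][N:9](CC(=O)OC)[O:2]1` holds five atoms. Going round it from O2 we pass C4, C6, C3 and N9. C3-N9 drops to a single bond. C6-C4 is triple in the alkyne and double in the ring. The formal charges on N9 and O2 are gone from the drawing. The ester group and the methoxy group look the same on both sides of the arrow, and we leave them alone.

Now we can walk along the path. Unless something else is named, barriers are counted from the complex of the two partners and given in electronic energy, in the gas phase, at B3LYP-D3(BJ)/def2-SVP, and charges are IAO charges and bond orders are Wiberg bond orders in the IAO basis.

We keep our eyes on two pairs of atoms, C3 with C6 and O2 with C4. 3% into the stretch of the path in which the bonds change, the electronic energy at B3LYP-D3(BJ)/def2-SVP in the gas phase stands at 6.0 kcal/mol above the complex of the two partners; C3-C6 is 2.61 Å long (bond order 0.07), O2-C4 is 2.52 Å long (0.06).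

Where along this stretch does the transition state lie? The transition state is reached at 37% of the stretch of the path in which the bonds change.

How high does it stand? The calculation gives a barrier of 13.6 kcal/mol in electronic energy above the complex of the two partners at B3LYP-D3(BJ)/def2-SVP in the gas phase. Beside it we set a barrier of 16.7 kcal/mol in electronic energy above the complex of the two partners at ωB97M-V/def2-TZVP//B3LYP-D3(BJ)/def2-SVP in the gas phase.

How far have the bond changes come at this saddle point? Judged by how far the bond changes have come at the transition state, 30% on average (under 40% early, over 60% late), the transition state is early; the per cent of the stretch says where it lies on the way, which is another measure.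

The path runs in one stage.

We now return to C3-C6 and O2-C4, beyond the transition state. 74% into the stretch of the path in which the bonds change, the electronic energy at B3LYP-D3(BJ)/def2-SVP in the gas phase stands at 10.5 kcal/mol below the complex of the two partners; C3-C6 is 1.69 Å long (bond order 0.88), O2-C4 is 1.82 Å long (0.69).

The path goes on beyond the point at 74% of that stretch: the energy there is still 35.1 kcal/mol above the minimum at the product end of the path.

For the whole step we have a reaction energy that comes to -45.6 kcal/mol in electronic energy between the minima at the two ends of the path at B3LYP-D3(BJ)/def2-SVP in the gas phase.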